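The bonds to be made and broken are read from the drawn step, `N#Cc1ccc([C:5]([C:7]2=[C:9]([CH3:2])CCC2)=[O:6])cc1>>N#Cc1ccc(/[C:5](=[C:7]2\CCC[C:9]2=[CH2:2])[OH:6])cc1`: H2-O6 is new on the product side, and H2-C2 is gone from it. The step drawn here, read from left to right, is a [1,5] sigmatropic shift of hydrogen from a methyl group, cis to the carbonyl group, to the oxygen of an enone or enal, giving a dienol. The reactant is an aryl ketone: its carbonyl group joins a para-cyanophenyl ring to one alkene carbon of a cyclopentene ring, and the other alkene carbon of that five-membered ring bears a methyl group. The product is an isomer of it, a dienol: the five-membered ring is a cyclopentane with exocyclic double bonds on two neighbouring ring carbons, one to a methylene group and one to the carbon that bears the hydroxyl group and the para-cyanophenyl ring. In the reactant C2 is the methyl carbon, C9 the ring carbon that carries it, C7 the ring carbon that carries the carbonyl group, C5 the carbonyl carbon and O6 the carbonyl oxygen. H2 is one of the three hydrogens of C2. The chain of C2, C9, C7, C5 and O6 has H2 bonded to its one end on the reactant side and to its other end on the product side. Along that chain C2-C9 rises to a double bond, C9-C7 drops to a single bond, C7-C5 rises to a double bond, and C5-O6 drops to a single bond. The product's C7-C5 double bond is drawn with O6 cis to C9. Energies, geometries and harmonic frequencies alike come from B3LYP-D3(BJ)/def2-SVP, gas phase; the class is one in which one molecule becomes another; both reaction energies are differences between the reactant and the product, each at its lowest located minimum, product side less reactant side; 298.15 K, every species an ideal gas at 1 atm. This step's reaction energy is 10.6 kcal/mol in electronic energy and 12.1 kcal/mol in free energy: a correction of +1.5 kcal/mol. By itself the entropy term is +1.2 kcal/mol: no molecule is gained or lost, so little free motion is traded for vibration or back; the rest of the correction, +0.3 kcal/mol, is zero-point energy and thermal enthalpy. For the 14,077 computed steps of whatever class in which one molecule becomes another, the largest with 26 non-hydrogen atoms, the median of the corrections is 0.0 kcal/mol and four in five fall between -1.7 kcal/mol and +2.8 kcal/mol; a step of an unknown class can go by its electronic reaction energy alone, give or take 2.8 kcal/mol. +1.3 kcal/mol is the median correction of 153 counted steps of this one class; four in five of them lie from +0.9 kcal/mol to +1.9 kcal/mol; the step told here stands inside that range. With the class known, add 1.3 kcal/mol to a further step's electronic reaction energy to get the one in free energy, with a margin of 0.6 kcal/mol, that range's farthest reach from its median; the margins told here describe the correction's spread, not the reaction energy's accuracy. Here the rule by the count of molecules leaves 10.6 kcal/mol as it stands, and the calculation gives 12.1 kcal/mol: a gap of 1.5 kcal/mol, inside that rule's margin of 2.8 kcal/mol. By the class's median, 10.6 kcal/mol plus 1.3 kcal/mol, the estimate for this step is 11.9 kcal/mol: a gap of 0.2 kcal/mol to the computed 12.1 kcal/mol, inside the class's margin of 0.6 kcal/mol; of the two the class's rule lands nearer.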